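The forecaster had the drawn structures, the list of bonds that change, the level and the medium in front of it, and it saw no number from the calculation. The reaction as drawn is `C[C:9](C)=[S+:1][O-:7].C[C:3]#[C:6]c1ccc(C#N)cc1>>C[C:9]1(C)[S:1][O:7][C:6](c2ccc(C#N)cc2)=[C:3]1C`. As drawn, from left to right, this step is a 1,3-dipolar cycloaddition of a sulfine (a thiocarbonyl oxide) to an alkyne. Of the two molecules, partner A is `C[C:9](C)=[S+:1][O-:7]`, which bears S1, O7 and C9, and partner B is `C[C:3]#[C:6]c1ccc(C#N)cc1`, which bears C3 and C6.

C9 carries two methyl groups and a double bond to S1, and S1 carries O7, with the positive charge drawn on sulfur and the negative charge on oxygen. A triple bond joins C3 to C6. C3 carries a methyl group, and C6 carries the benzene ring with its cyano group. Two bonds form, C9-C3 and O7-C6, and they close a five-membered ring of C9, S1, O7, C6 and C3. C9-S1 drops to a single bond, and C3-C6 drops to a double bond.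

The forecaster thought that the carbon end of the sulfine would be its nucleophilic end, and it thought that the oxygen end would be reluctant to bond to carbon. It reasoned that a nucleophile should attack C3, so that negative character would sit on C6 and spread into the aryl ring and its cyano group. The forecaster expected C9-C3 to be the more advanced bond at the transition state, and it expected O7-C6 to trail. The forecaster pictured one bond moderately formed and the other still long. The forecaster argued that a sulfine is a modest dipole and that an alkyne is a stiff partner whose triple bond must bend. It expected a barrier above those of dipolar additions to activated alkenes. It expected the triple bond to be only partly bent at the transition state, and it concluded that this structure would be central.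

From here on the calculation speaks. It locates a saddle point with a single imaginary frequency of 389i cm-1. The path runs in one stage. The optimised structure has C9-C3 at 2.16 Å at the transition state. The forecast of 2.15 Å for C9-C3 was 0.01 Å too short, which counts as a hit. On the oxygen side the structure has O7-C6 at 2.28 Å. The forecast of 2.40 Å for O7-C6 was 0.12 Å too long, which counts as a hit. The finished ring has C9-C3 at 1.53 Å at the product end of the path and O7-C6 at 1.37 Å.

How high is the climb to that saddle point? Energies are given in free energy (low modes after Grimme, 1 atm) at ωB97M-V/def2-TZVP//B3LYP-D3(BJ)/def2-SVP in the gas phase, unless something else is named, and a barrier is counted from the complex of the two partners. The calculation gives a 34.2 kcal/mol barrier in free energy (low modes after Grimme, 1 atm) above the complex of the two partners at ωB97M-V/def2-TZVP//B3LYP-D3(BJ)/def2-SVP in the gas phase. The blind forecast of 28.0 kcal/mol for the barrier in free energy (low modes after Grimme, 1 atm) above the complex of the two partners at ωB97M-V/def2-TZVP//B3LYP-D3(BJ)/def2-SVP in the gas phase was 6.2 kcal/mol too low. The step as a whole comes to a reaction energy of -32.2 kcal/mol in free energy (low modes after Grimme, 1 atm) between the minima at the two ends of the path at ωB97M-V/def2-TZVP//B3LYP-D3(BJ)/def2-SVP in the gas phase.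

On the orbital side, the gap from the HOMO of partner B to the LUMO of partner A at B3LYP-D3(BJ)/def2-SVP, 5.0 eV, is larger than the gap from the HOMO of partner A to the LUMO of partner B at B3LYP-D3(BJ)/def2-SVP, 4.4 eV.

What has happened to the electrons and the bonds at the saddle point? The charges are IAO charges and the bond orders are of Wiberg's kind, in the IAO basis, at B3LYP-D3(BJ)/def2-SVP. At the carbon end of partner A, the calculation sets -0.19 e on C9 at the reactant end of the path beside -0.09 e on C9 at the transition state. At the oxygen end, it sets -0.80 e on O7 at the reactant end of the path beside -0.72 e on O7 at the transition state. The new bonds appear as C9-C3 with a bond order of 0.38 and O7-C6 with a bond order of 0.23. The bonds already present appear as C9-S1 with a bond order of 1.25, C3-C6 with a bond order of 2.35 and S1-O7 with a bond order of 1.17. In the motion across the saddle, C9-C3 makes up 72% of the stretching of the two forming bonds in the imaginary mode. The two new bonds show a synchronicity of 0.73 at the transition state. C9-C3 has covered 39% of the way to its product bond order at the transition state, and O7-C6 has covered 22% of the way to its product bond order. The two forming bonds have made 31% of their change in bond order on average. The blind forecast that the transition state would be central does not hold: this is an early transition state.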